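Reaction as drawn: `COC(OC)/[CH:4]=[CH:5]/[CH2:3][B:2](C)C>>COC(OC)[C@@H:4]([CH:5]=[CH2:3])[B:2](C)C`. Start with what sits where. On the left, C3 is a methylene carbon carrying boron B2, and B2 also carries two methyl groups, so boron has three carbons on it and no fourth group. C3 is joined to C5, and C5 is double-bonded to C4. C5 has one hydrogen besides its two carbon neighbours. C4 has one hydrogen too, and it carries the dimethoxymethyl group, a single carbon with two methoxy groups and a hydrogen on it. So the chain C3, C5, C4 is a three-carbon allyl unit with boron at one end and the acetal carbon at the other.

Now the right side. B2 sits on C4, right next to the acetal carbon, and the two methyl groups are still on boron. C3 is now a terminal methylene, double-bonded to C5, so the chain end has become a vinyl group hanging from C4. C4 now bears four different things: hydrogen, boron, the acetal carbon and C5. It is a stereocentre, and one configuration is written.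

What has to change? Nothing enters and nothing leaves: the two sides are isomers, both neutral, with no formal charge on any atom. Each side has one carbon-carbon double bond and one boron attached to the allyl unit. Boron has gone from one end of that unit to the other, and the double bond has taken the opposite pair of carbons. The methyl and methoxy groups carry no labels, and none of their bonds change. One molecule does all of this alone, so the open question is how high the barrier to this shift stands.

Energies are electronic, at B3LYP-D3(BJ)/def2-SVP; the barrier is counted from the minimum at the reactant end of the path; each number in a solvent rests on single points at the gas-phase geometries and is set against the gas phase; 0.5 kcal/mol or less counts as about the same. The calculation gives a barrier of 13.5 kcal/mol in the gas phase. The conductor-like model lowers the barrier by 0.1 kcal/mol in acetonitrile and lowers it by 0.1 kcal/mol in toluene: both count as about the same as in the gas phase. SMD lowers the barrier by 0.1 kcal/mol in acetonitrile and raises it by 0.1 kcal/mol in toluene: both count as about the same as in the gas phase. Which of the two continuum models is used, the conductor-like one or SMD, moves the barrier by no more than 0.5 kcal/mol for either solvent. The charges are IAO charges. The labelled atoms are boron B2 and the three allyl carbons C3, C5 and C4 as drawn: B2-C4 forms, B2-C3 breaks, C3-C5 rises to a double bond and C5-C4 drops to a single bond. Signs aside, the labelled atoms bear 0.29 e less charge at the transition state than at the reactant end of the path. Of every 100 steps computed alike whose labelled atoms bear over 0.10 e less charge, signs aside, at the transition state, acetonitrile in the conductor-like model lowers the barrier in 31, leaves it about the same in 35 and raises it in 34: this step is one of the 35 with about the same barrier; in SMD acetonitrile leaves this step's barrier about the same.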